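What has to be known before anything is claimed about this reaction? Start with the two molecules as they stand, with every bond still as drawn. One partner is `CC(=O)[C:3]#[N+:5][O-:6]`: an acetyl group sits on C3, C3 is triply bonded to N5, and N5 carries a formal positive charge next to the negatively charged O6. The other partner is `CCO[C:2]#[CH:7]`: an alkyne whose C2 bears the ethoxy group and whose C7 bears only a hydrogen. The product is `CCO[c:2]1[c:3](C(C)=O)[n:5][o:6][cH:7]1`, a ring of five atoms in which the ethoxy carbon stands next to the acetyl-bearing carbon.

Reading the drawings against each other gives the list of changes. C3-C2 forms. O6-C7 forms. The triple bond C3-N5 and the triple bond C2-C7 are each drawn with a reduced order in the ring. The reacting atoms C2, C3, N5, O6 and C7 make up a ring of five atoms at the transition state.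

That much is bookkeeping, and it leaves the real questions open. Does the path hold an intermediate, or does it run through without a stop? Where on the path does the transition state lie? How high is it? And how far has each of the two new bonds come at a given place?

Two conventions are needed to read any answer. On the bonds, bond orders are Wiberg bond orders in the IAO basis and charges are IAO charges. On the energies, unless something else is named, an energy here is an electronic energy at B3LYP-D3(BJ)/def2-SVP in the gas phase, and a barrier is counted from the complex of the two partners.

Now the reactant end of the path. What to look at here is the gap between C3 and C2, the gap between O6 and C7, and the energy already paid: at 1% of the stretch of the path in which the bonds change the electronic energy at B3LYP-D3(BJ)/def2-SVP in the gas phase is 11.6 kcal/mol above the complex of the two partners, with C3-C2 at 2.52 Å (bond order 0.07), O6-C7 at 2.54 Å (0.06).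

The next thing to ask is the number of stages, and the calculation finds that the path runs in one stage. Then the place of the saddle point: the transition state lies at 25% of the stretch of the path in which the bonds change. A position along a path is one measure; the state of the bonds is another, and judged by how far the bond changes have come, the transition state is early.

How high is the top? The geometry's own level yields a 16.4 kcal/mol barrier in electronic energy above the complex of the two partners at B3LYP-D3(BJ)/def2-SVP in the gas phase. A sceptic asks whether one functional can be trusted alone, and the second treatment on the same geometry comes out as a 20.4 kcal/mol barrier in electronic energy above the complex of the two partners at ωB97M-V/def2-TZVP//B3LYP-D3(BJ)/def2-SVP in the gas phase.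

Past the top, the question is where each new bond reaches its midpoint. For the carbon-carbon bond, C3-C2 is half changed at 45% of the stretch of the path in which the bonds change. For the oxygen-carbon bond, O6-C7 is half changed at 53% of that stretch.

What remains is the product end, where the two lengths and bond orders can be held against those of ordinary ring bonds, and where the energy tells what the ring closure returns: at 97% of the stretch of the path in which the bonds change the electronic energy at B3LYP-D3(BJ)/def2-SVP in the gas phase is 62.1 kcal/mol below the complex of the two partners, with C3-C2 at 1.51 Å (bond order 1.11), O6-C7 at 1.48 Å (1.02).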